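Good morning, and have your pencils ready: you have two drawings in front of you today. In this order, `C=[CH:11]/[C:9](=[C:3](/N)C(N)=O)[NH2:5]>>C=[CH:11][C:3](N)(C(N)=O)[C-:9]=[NH2+:5]` is the first reaction, and `O=[C:14]1[NH:7][CH2:6][C@H:1]2C[N:13]12>>[H]/[N:7]=[CH:6]/[CH2:1]C[N:13]=[C:14]=O` is the second reaction. Read each one with me, atom by atom, from the left of the arrow to the right.

Start with the first reaction. What goes in? An open carbon chain with a vinyl group at one end, whose inner carbon is C11. C11 is bonded to C9, and C9 is joined by a double bond to C3. C9 carries the amino group with N5. C3 carries a second amino group and a primary amide group. The hydrogens sit on the vinyl carbons and on the three nitrogens, and each of them stays on its atom.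

Now watch the vinyl group, which moves along the chain by one atom. C3-C11 forms and C9-C11 breaks. C9-N5 rises to a double bond, and C3-C9 drops to a single bond. Count the neighbours of the two central carbons with me. C9 begins with C11, C3 and N5, and it ends with C3 and N5. C3 begins with C9, its amino nitrogen and the amide carbon, and it ends with these three and C11 as well. The right side of the arrow also shows something new: a formal negative charge on C9 and a formal positive charge on N5 beside it. The amide group and the amino group on C3 stand on the right as they stood on the left. At the saddle point C3, C9 and C11 form a ring of three atoms, and C9-N5 lies outside it.

Each barrier is counted from the minimum at the reactant end of the path; all stand at ωB97M-V/def2-TZVP on geometries from B3LYP-D3(BJ)/def2-SVP in the gas phase. A frequency calculation at B3LYP-D3(BJ)/def2-SVP gives the zero-point and thermal terms; the temperature is 298.15 K. For the first reaction, in kcal/mol: 60.3 in electronic energy, 58.0 with zero-point energy, 57.9 as an enthalpy, 58.6 as a free energy (harmonic, 1 atm), 58.4 as a free energy (low modes after Grimme, 1 M).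

Turn now to the second reaction, where the picture on the left is quite another one. What goes in this time? A bicyclic urea. C14 bears the carbonyl oxygen and is bonded to two nitrogens, N7 and N13. From N7 the ring runs on through C6 to C1, and C1 is bonded back to N13, which gives a ring of five atoms. A methylene group bridges C1 and N13, and with these two atoms it makes a second ring, of three atoms. The two rings share the bond C1-N13, and C1 is a stereocentre as drawn. The hydrogens sit on C6, on C1, on the methylene group and on N7.

Four bonds are listed by the arrow as made or broken. C6-H6 breaks and C1-H6 forms, which carries H6 from C6 to its neighbour C1. C14-N7 breaks and C1-N13 breaks, and with these two bonds both rings are gone. N7-C6 rises to a double bond, and C14-N13 rises to a double bond. On the right stands an open chain with an imine at one end, at N7 and C6, and an isocyanate at the other, at N13, C14 and the carbonyl oxygen. C1 and the methylene group link the two ends, the stereocentre is gone, and the drawing carries no formal charge. C1, H6, C6, N7, C14 and N13 are the reacting atoms, and at the saddle point they form a ring of six atoms.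

From electronic energy to free energy, the second reaction's barrier in kcal/mol reads 62.7 (electronic energy), 58.8 (zero-point energy added), 58.8 (enthalpy), 58.9 (free energy, harmonic, 1 atm), 58.9 (free energy, low modes after Grimme, 1 M).

A move of the standard state from 1 atm to 1 M changes neither free-energy barrier: one species goes in and one saddle point comes out in each reaction. Apart from the standard state, the last step moves the first reaction's barrier by -0.2 and the second's by 0.0 kcal/mol: the low modes' treatment after Grimme.

Now lay the two drawings next to each other. Each holds a carbonyl group bonded to nitrogen, and in each something shifts to a neighbouring atom: a vinyl group in the first reaction, a hydrogen in the second. The drawings part in much else. The first reaction has no ring on either side of the arrow and ends with formal charges, while the second opens two rings and ends with none. The amide group of the first reaction comes through unchanged, while the carbonyl carbon of the second reaction ends in an isocyanate. Put your finger on the atoms at the ends of the changing bonds in each drawing: one or more of the bonds that form or break in the second reaction end at a hydrogen atom, in the first reaction none does; both start from one molecule and end as one; the two are paired because their electronic barriers lie within 5.0 kcal/mol, their heavy atoms within three, they share no molecule and are not of one class.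

The second reaction's barrier is the higher by 2.4 kcal/mol in electronic energy; in free energy (low modes after Grimme, 1 M) no more than 1.0 kcal/mol lies between the two. Zero-point energy gives +1.6, the step to enthalpy -0.1, the step to free energy +0.6 and the last step -0.2 kcal/mol to the first reaction's barrier less the second's: in sum +1.9 kcal/mol, from -2.4 kcal/mol in electronic energy to -0.5 kcal/mol in free energy (low modes after Grimme, 1 M); a plus raises the first reaction's barrier against the second's. The largest of the four parts is that of zero-point energy; that step leads in 74 of every 100 pairs of this kind (a hydrogen at the changing bonds in one reaction alone; both from one molecule to one) chosen as this one is, computed alike, in which one step leads at all. Adding zero-point energy moves the second reaction's barrier by -3.9 and the first reaction's by -2.3 kcal/mol: the second reaction's step is the lower.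

In the drawing of the second reaction, C6-H6 sits on the ring carbon between N7 and C1.

Counted off the drawings, the first reaction has nine bonds to hydrogen at its start and the second six. Above 2,500 cm-1 the first reaction has nine modes in the reactant and nine at the saddle point, the second six and five; in both the first count equals the number of bonds to hydrogen atoms; in the second reaction one bond to hydrogen breaks, C6-H6, and one such mode is missing at the saddle point; in the first reaction none breaks and none is missing. The modes above 2,500 cm-1 move the first reaction's barrier by -0.1 and the second's by -4.7 kcal/mol: the second reaction's part is the lower; all other modes together move the first's by -2.2 and the second's by +0.8 kcal/mol. In this pair, as in 79 of 100 of its kind, the lower zero-point step is that of the reaction with a hydrogen among the atoms whose bonds form or break; here every pair of the kind is counted, whichever step leads, and only the two zero-point steps are compared. Stretches of bonds to hydrogen make up the modes above 2,500 cm-1; the second reaction's saddle point has one such stretch fewer than the reactant, that of the bond to hydrogen that breaks, and that stretch's zero-point energy comes off the barrier; the modes above 2,500 cm-1 put 4.6 kcal/mol between the two zero-point steps, and all other modes together close 3.0 kcal/mol of that gap again.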